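The vinyl member is drawn as `C=C[C:4]#[N+:6][O-:2].O=C1CCC[CH:9]=[C:8]1Cl>>C=C[C:4]1=[N:6][O:2][C@H:9]2CCCC(=O)[C@@:8]12Cl`, and the trifluoromethyl member as `FC(F)(F)[C:4]#[N+:6][O-:2].O=C1CCC[CH:9]=[C:8]1Cl>>O=C1CCC[C@H:9]2[O:2][N:6]=[C:4](C(F)(F)F)[C@@:8]12Cl`. Each of the two reactions drawn here, read from left to right, is a 1,3-dipolar cycloaddition of a nitrile oxide to an alkene.

What stays the same in both reactions is the alkene, `O=C1CCC[CH:9]=[C:8]1Cl`: a six-membered ring ketone in which the ring double bond joins C8 and C9. C8 stands next to the carbonyl carbon and carries the chlorine; C9 carries a hydrogen and is bonded to a ring methylene group. Also common to both is the reacting chain of the nitrile oxide, C4, N6 and O2, drawn with a triple bond C4-N6, a formal positive charge on N6 and a formal negative charge on O2. Two bonds form in each reaction: C4-C8 and O2-C9. No bond is drawn as broken outright: C8-C9 drops to a single bond, and C4-N6, triple in the nitrile oxide, is a double bond in the product. The one group that is changed is the substituent on C4: a vinyl group in the vinyl member, a trifluoromethyl group in the trifluoromethyl member. It is bonded directly to C4, an atom that gains a bond. Each product is bicyclic: a five-membered isoxazoline ring of C4, N6, O2, C9 and C8, fused along C8-C9 to the six-membered ketone ring. C8 keeps its chlorine, and the vinyl group keeps its carbon-carbon double bond. The carbonyl group and the three ring methylene groups are drawn alike on both sides.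

Which barrier is the lower is said only for gaps over 1.0 kcal/mol; the geometries come from B3LYP-D3(BJ)/def2-SVP for both levels; the two barriers have one kind of zero: the separated molecules; the kind of energy and the medium stay the same throughout: electronic energy, in the gas phase. For the vinyl member the barrier at B3LYP-D3(BJ)/def2-SVP is 6.3 kcal/mol, for the trifluoromethyl member it is 7.7 kcal/mol: the two lie 1.4 kcal/mol apart, and the vinyl member has the lower barrier. At ωB97M-V/def2-TZVP, the vinyl member has a barrier of 10.7 kcal/mol and the trifluoromethyl member one of 12.3 kcal/mol; the vinyl member's is the lower by 1.6 kcal/mol. The change from B3LYP-D3(BJ)/def2-SVP to ωB97M-V/def2-TZVP moves the vinyl member's barrier by +4.4 kcal/mol and the trifluoromethyl member's by +4.6 kcal/mol: the gap (the trifluoromethyl member's barrier less the vinyl member's) goes from +1.4 kcal/mol to +1.6 kcal/mol and so moves by 0.2 kcal/mol. With 781 pairs of 884 reactions of this class counted, 4.8 kcal/mol is the median size of a barrier's move and 0.3 kcal/mol that of a gap's; eight of ten gaps move by 0.6 kcal/mol or less; among the 445 pairs with a called gap at B3LYP-D3(BJ)/def2-SVP the order is the same at ωB97M-V/def2-TZVP for 409, the other way round for none and too close to call for 36; this pair is one of those counted. Should a further pair of this class come up, what the gap is at B3LYP-D3(BJ)/def2-SVP serves as the estimate at ωB97M-V/def2-TZVP, and 0.6 kcal/mol is what eight of ten keep within; against a gap's 0.3 kcal/mol, a barrier's own median move is 4.8 kcal/mol: twice as much or more; these numbers leave aside how near either level comes to the truth. The gap of this pair moves by 0.2 kcal/mol, which lies within the 0.6 kcal/mol of eight in ten; the pair's order holds: the vinyl member has the lower barrier at B3LYP-D3(BJ)/def2-SVP and at ωB97M-V/def2-TZVP.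

How often such an estimate holds was counted on some computed cases of the class; for further cases it may hold less often.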